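The bonds to watch in `C1CC1[S-:5].C[S:8][S:6]c1cccc(F)c1>>Fc1cccc([S:6][S:5]C2CC2)c1.C[S-:8]` are S5-S6, which forms, and S6-S8, which breaks. The step drawn here, read from left to right, is a thiol-disulfide exchange, in which a thiolate attacks one sulfur of a disulfide and the other sulfur leaves as a thiolate. This calculation treats one thiolate anion and one disulfide in a continuum model of the solvent, with no explicit solvent molecule and with no thiol or added base. Partner A is `[S-:5]C1CC1`, which bears S5, and partner B is `C[S:8][S:6]c1cccc(F)c1`, which bears S6 and S8.

Look at what hangs on each sulfur. S5 carries the formal negative charge and is bonded to a three-membered carbon ring. S6 is bonded to a benzene ring with a fluorine meta to the sulfur, and S8 is bonded to a methyl group. S6 is the sulfur under attack: it keeps its ring and swaps one sulfur neighbour for another. On the right of the arrow the negative charge stands on S8, and the new disulfide holds S5 and S6.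

That leaves a handful of plain questions. Which partner hands over electrons? How long are the two sulfur-sulfur bonds at the top of the path, and how straight is the line through S6? Where does the negative charge stand on the way? What does the trip cost, and where does it end?

Start with the orbitals. Of the two ways to pair a filled orbital of one partner with an empty orbital of the other, which has the narrower gap? The gap from the HOMO of partner A to the LUMO of partner B at B3LYP-D3(BJ)/ma-def2-SVP (with p functions on hydrogen), 3.1 eV, is smaller than the gap from the HOMO of partner B to the LUMO of partner A at B3LYP-D3(BJ)/ma-def2-SVP (with p functions on hydrogen), 7.2 eV.

Next comes the geometry at the top of the path. The optimised structure has S5-S6 at 2.49 Å and S6-S8 at 2.52 Å at the transition state, with an angle S5-S6-S8 of 177° at the transition state. The ends of the path give something to hold these lengths against: the calculation has S6-S8 measuring 2.16 Å at the reactant end of the path and S5-S6 measuring 2.12 Å at the product end of the path.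

How far has each bond moved by then? The bond orders are of Wiberg's kind, in the IAO basis and the charges are IAO charges, at B3LYP-D3(BJ)/ma-def2-SVP (with p functions on hydrogen). S5-S6 has made 46% of its change in bond order at the transition state, and S6-S8 has made 49% of its change in bond order. The saddle point carries an S5-S6 bond order of 0.48 and an S6-S8 bond order of 0.45. The two forming and breaking bonds have made 48% of their change in bond order on average, and the transition state is central.

Where is the negative charge at that stage? Partner A's sulfur shows -0.75 e on S5 at the reactant end of the path and then -0.37 e on S5 at the transition state. The leaving sulfur shows -0.09 e on S8 at the reactant end of the path and then -0.43 e on S8 at the transition state.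

Now the cost of reaching that point. The level is ωB97M-V/def2-TZVP//B3LYP-D3(BJ)/ma-def2-SVP (with p functions on hydrogen) in a conductor-like polarizable continuum model of water, the energies are given in electronic energy and a barrier is counted from the complex of the two partners, unless something else is named; the geometries were optimised in that medium too. The calculation gives an 8.4 kcal/mol barrier above the complex of the two partners, in electronic energy at ωB97M-V/def2-TZVP//B3LYP-D3(BJ)/ma-def2-SVP (with p functions on hydrogen) in a conductor-like polarizable continuum model of water. Where does the step end? The computed profile closes with a -0.6 kcal/mol reaction energy between the minima at the two ends of the path, in electronic energy at ωB97M-V/def2-TZVP//B3LYP-D3(BJ)/ma-def2-SVP (with p functions on hydrogen) in a conductor-like polarizable continuum model of water.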